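Frontier orbital energies, and the two molecules need names for that: partner A is `C[N:9]=[C:4]=[N:3]c1ccc([N+](=O)[O-])cc1`, which bears N3, C4 and N9, and partner B is `[O:7]=[CH:2][OH:1]`, which bears O1, C2, H1 and O7. Partner A has the HOMO of partner A at -6.7 eV at B3LYP-D3(BJ)/def2-SVP and the LUMO of partner A at -2.4 eV at B3LYP-D3(BJ)/def2-SVP. Partner B has the HOMO of partner B at -8.0 eV at B3LYP-D3(BJ)/def2-SVP and the LUMO of partner B at -0.1 eV at B3LYP-D3(BJ)/def2-SVP. For the two possible crossings, the gap from the HOMO of partner A to the LUMO of partner B at B3LYP-D3(BJ)/def2-SVP, 6.6 eV, is larger than the gap from the HOMO of partner B to the LUMO of partner A at B3LYP-D3(BJ)/def2-SVP, 5.6 eV. Which partner gives electrons once the bonds start to change? Keep that open and go to the drawing.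

The step as drawn: `C[N:9]=[C:4]=[N:3]c1ccc([N+](=O)[O-])cc1.[O:7]=[CH:2][OH:1]>>C/[N:9]=[C:4](/[NH:3]c1ccc([N+](=O)[O-])cc1)[O:7][CH:2]=[O:1]`. The step drawn here, read from left to right, is an addition of a carboxylic acid to a carbodiimide over a ring of six, giving the O-acylisourea.

Reading the labels: H1 sits on O1 and has to end up on N3, while O7, the carbonyl oxygen, has to bond to C4, the carbon between the two nitrogens. So two bonds form, N3-H1 and C4-O7, and one breaks, O1-H1. In the drawn product, C2-O1 rises to a double bond, while O7-C2 and N3-C4 each drop to a single bond. N3 carries the nitrophenyl ring and N9 the methyl group.

Now the saddle point. How long are the three bonds there? The optimised structure has N3-H1 at 1.22 Å and C4-O7 at 2.04 Å and O1-H1 at 1.27 Å at the transition state. A note for later: by bond order is meant the Wiberg bond order in the IAO basis, by charge the IAO charge, at B3LYP-D3(BJ)/def2-SVP. How far has each bond come? N3-H1 has covered 53% of the way to its product bond order at the transition state, and O1-H1 has covered 53% of the way to its product bond order. For the new carbon-oxygen bond, C4-O7 has covered 29% of the way to its product bond order. Along the path N3-H1 and O1-H1 change together. Where does the structure lie between the two ends? The saddle point is central, and on average the three forming and breaking bonds stand at 45% of their change in bond order at the transition state.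

Back to the open question on electrons: partner A has given up 0.14 e of charge at the transition state, and partner B has taken up 0.14 e of charge at the transition state.

Energies now: energies are given in electronic energy at ωB97M-V/def2-TZVP//B3LYP-D3(BJ)/def2-SVP in the gas phase and a barrier is counted from the complex of the two partners, unless something else is named. What does bending each partner into shape cost? The electronic distortion energy of partner A at B3LYP-D3(BJ)/def2-SVP in the gas phase, 16.4 kcal/mol, is smaller than that of partner B, 29.9 kcal/mol. Next comes an electronic interaction energy of -44.9 kcal/mol between the two distorted partners at the transition state at B3LYP-D3(BJ)/def2-SVP in the gas phase.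

How high is the climb over the whole step? The calculation puts it at a 17.3 kcal/mol barrier above the complex of the two partners, in electronic energy at ωB97M-V/def2-TZVP//B3LYP-D3(BJ)/def2-SVP in the gas phase. And where does the step end? It closes with a reaction energy that comes to -6.1 kcal/mol between the minima at the two ends of the path, in electronic energy at ωB97M-V/def2-TZVP//B3LYP-D3(BJ)/def2-SVP in the gas phase.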